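Bonds to make, reading `Fc1ccc([C:3]#[N+:6][CH2-:8])cc1.N#CC[N:4]=[CH2:9]>>N#CC[N:4]1[CH2:8][N:6]=[C:3](c2ccc(F)cc2)[CH2:9]1`: C3-C9 and C8-N4. Nothing is drawn as breaking outright, and C9-N4 drops to a single bond and C3-N6 to a double bond in the same step. The reactant `[CH2-:8][N+:6]#[C:3]c1ccc(F)cc1` brings C3, N6 and C8, and `[CH2:9]=[N:4]CC#N` brings N4 and C9. The product `N#CCN1CN=C(c2ccc(F)cc2)C1` has a five-membered ring made of three carbons and two nitrogens.

All four members share this bond pattern, and the reactant `[CH2:9]=[N:4]CC#N` stays the same throughout: N4 carries a methylene that bears the cyano group. What varies is the group on C3. That atom is one end of the new C3-C9 bond, and the group sits directly on it. The four as drawn: 4-fluorophenyl in `[CH2-:8][N+:6]#[C:3]c1ccc(F)cc1`, hydrogen in `[CH:3]#[N+:6][CH2-:8]`, phenyl in `[CH2-:8][N+:6]#[C:3]c1ccccc1`, methyl in `[CH2-:8][N+:6]#[C:3]C`. Two of them put a six-membered ring on C3, and these two differ by the fluorine on the ring atom opposite the attachment point. The methyl member has a single carbon on C3 and no ring. The hydrogen member carries no carbon group there.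

Open questions for these notes: how high is the barrier in each member? Which other quantity changes from member to member alongside it: the reaction energy, a length at the transition state, or the progress of the new bonds?

For bookkeeping, energies are given in electronic energy at ωB97M-V/def2-TZVP//B3LYP-D3(BJ)/def2-SVP in the gas phase, unless something else is named, and a barrier is counted from the separated molecules. Across the four reactions, in rising order of the barrier in electronic energy above the separated molecules at ωB97M-V/def2-TZVP//B3LYP-D3(BJ)/def2-SVP in the gas phase: the methyl member, 0.8 kcal/mol, and the phenyl member, 1.3 kcal/mol, and the 4-fluorophenyl member, 1.6 kcal/mol, about the same; the hydrogen member, 3.0 kcal/mol. The four lie within a range of 2.2 kcal/mol between the lowest and the highest value of the barrier in electronic energy above the separated molecules at ωB97M-V/def2-TZVP//B3LYP-D3(BJ)/def2-SVP in the gas phase in the series. A companion figure is a range of 2.6 kcal/mol between the lowest and the highest value of the barrier in electronic energy above the separated molecules at B3LYP-D3(BJ)/def2-SVP in the gas phase in the series.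

Does the reaction energy change from member to member as well? For the ring closure as a whole, in rising order of the reaction energy in electronic energy between the separate, relaxed molecules of the two sides at ωB97M-V/def2-TZVP//B3LYP-D3(BJ)/def2-SVP in the gas phase: the methyl member, -71.3 kcal/mol, and the phenyl member, -70.9 kcal/mol, and the 4-fluorophenyl member, -70.5 kcal/mol, about the same; the hydrogen member, -68.6 kcal/mol.

Next quantity: how long is the forming C8-N4 bond at the saddle point? Among the four, in rising order of the length of C8-N4 at the transition state: the hydrogen member, 2.51 Å; the 4-fluorophenyl member, 2.57 Å, and the phenyl member, 2.57 Å, about the same; the methyl member, 2.61 Å. And the other new bond? The optimised structures have C3-C9 measuring 2.23 Å at the transition state of the 4-fluorophenyl member and C3-C9 measuring 2.20 Å at the transition state of the hydrogen member. Then come C3-C9 measuring 2.22 Å at the transition state of the phenyl member and C3-C9 measuring 2.21 Å at the transition state of the methyl member.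

Now progress, for which a convention is needed: bond orders are Wiberg bond orders in the IAO basis, at B3LYP-D3(BJ)/def2-SVP. How far have the two new bonds come in each member? On the computed bond orders, C3-C9 has made 30% of its change in bond order at the transition state of the 4-fluorophenyl member, and C8-N4 has made 18% of its change in bond order. Same two bonds again: C3-C9 has made 32% of its change in bond order at the transition state of the hydrogen member, and C8-N4 has made 20% of its change in bond order. The next pair: C3-C9 has made 30% of its change in bond order at the transition state of the phenyl member, and C8-N4 has made 18% of its change in bond order. The remaining pair: C3-C9 has made 32% of its change in bond order at the transition state of the methyl member, and C8-N4 has made 18% of its change in bond order.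

Where on the path does this place the saddle point? The transition state is early in all four members.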